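`C[C:2](=O)[O:4]/[CH:6]=[N:1]/c1ccccc1>>C[C:2](=O)[N:1](c1ccccc1)[CH:6]=[O:4]`

`C[C:2](=O)[O:4]/[CH:6]=[N:1]/c1ccc(Cl)cc1>>C[C:2](=O)[N:1](c1ccc(Cl)cc1)[CH:6]=[O:4]`

The pair shown is made of two reactions of a single class: from left to right as drawn, a Mumm rearrangement each time.

The single change between the two structures lies in the aryl ring: the phenyl member has an unsubstituted phenyl ring, and the 4-chlorophenyl member has a chlorine atom on the ring carbon opposite the one bonded to N1. On the left-hand side of each reaction stands one molecule, in which an acetyl group, with C2 as its carbonyl carbon, is bonded to O4. O4 is bonded in turn to C6, a carbon bearing one hydrogen and a double bond to N1, and N1 carries the aryl ring. On the right-hand side also stands one molecule: N1 bears the acetyl group, the aryl ring and C6, and C6 and O4 now form a formyl group. In both reactions, N1-C2 forms and O4-C2 breaks. C6-O4 rises to a double bond, and C6-N1 drops to a single bond. On each side, the aryl ring is attached directly to N1, an atom whose bonds change. The chlorine atom of the 4-chlorophenyl member stands neither on such an atom nor next to one, on either side.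

Structures are not part of the comparison: reactants and products are the gas-phase ones in both media; two reaction energies within 1.0 kcal/mol of each other are too close to call; otherwise the more negative one is named as the lower; one definition serves both members: right-hand side less left-hand side, taken between the reactant and the product, each at its lowest located minimum; the four reaction energies are electronic energies, computed at B3LYP-D3(BJ)/def2-SVP.

In the gas phase the phenyl member shows a reaction energy of -17.5 kcal/mol, the 4-chlorophenyl member one of -13.3 kcal/mol: a difference of 4.2 kcal/mol, and the phenyl member lies lower.

Taken in a conductor-like polarizable continuum model of toluene, the reaction energy is -18.5 kcal/mol in the phenyl member's case and -14.1 kcal/mol in the 4-chlorophenyl member's; the difference comes to 4.4 kcal/mol, and the lower value belongs to the phenyl member.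

The difference, the 4-chlorophenyl member's reaction energy less the phenyl member's, is itself a reaction energy: that of a formal exchange, the 4-chlorophenyl member's reaction run forwards and the phenyl member's run backwards.

The step from the gas phase to the conductor-like model of toluene changes the reaction energy of the phenyl member by -1.0 kcal/mol and that of the 4-chlorophenyl member by -0.8 kcal/mol; that takes the difference from +4.2 kcal/mol to +4.4 kcal/mol: a change of 0.2 kcal/mol.

For this class the count runs over 136 pairs, which draw on 109 reactions: a reaction energy shifts by 0.5 kcal/mol in the median, a difference by 0.3 kcal/mol (sizes only); eight in ten differences change by 0.6 kcal/mol at most; a lower member is named in the gas phase in 96 pairs; in the conductor-like model of toluene that member stays lower in 93, gives way in none, and the call is too close in 3; this pair is part of that count.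

If the pair is a new one of this class, the difference in the conductor-like model of toluene can be put equal to the one in the gas phase, a rule that is off by 0.6 kcal/mol or less eight times out of ten; the ranking is kept in 93 of 96 ranked pairs; the 0.3 kcal/mol of a difference compares with 0.5 kcal/mol for a reaction energy on its own: larger, though not double; the accuracy of the continuum model is not what these counts test.

Held against that rule, this pair's difference changes by 0.2 kcal/mol, within the rule's 0.6 kcal/mol; and the phenyl member keeps the lower reaction energy from the gas phase to the conductor-like model of toluene.

How often such an estimate holds was counted on some computed cases of the class; for further cases it may hold less often.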